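Both reactants, `COC(=O)[CH:6]1[CH:4]=[CH:3][CH:5]=[CH:7]1` and `F[CH:6]1[CH:4]=[CH:3][CH:5]=[CH:7]1`, are five-membered carbon rings. What can be trusted before any calculation? Only the drawing: C6 carries H6 and one further group, a methoxycarbonyl group in one member and a fluoro group in the other. That group is the single change, and it sits directly on an atom that loses a bond in this step. H6-C6 breaks and H6-C7 forms, with C7 a ring neighbour of C6. Around the ring, C6-C4 rises to a double bond and C3-C5 rises to a double bond, while C4-C3 drops to a single bond and C5-C7 drops to a single bond.

What should a group on C6 do to this step? The forecaster reasoned that C6 would flatten and enter a delocalized ring framework. It reasoned that the ester carbonyl would line up with the developing p orbital and draw electron density out of the ring. The forecaster expected this stabilization to appear only at the transition state. The forecaster thought that fluorine would gain little on a flattening carbon, with its lone pairs repelling the ring's electrons. It judged that any weakening of the bond to H6 by fluorine would be a smaller effect than the ester's conjugation. The forecaster concluded that the methoxycarbonyl member would have the lower barrier, and it also guessed how wide the gap would be.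

What follows is electronic energy at ωB97M-V/def2-TZVP on geometries from B3LYP-D3(BJ)/def2-SVP in the gas phase wherever nothing else is named, with each barrier counted from the reactant at its lowest located minimum. On the order of the two barriers: the blind forecast that the methoxycarbonyl member would have the lower barrier holds: the barrier in electronic energy above the reactant at its lowest located minimum at ωB97M-V/def2-TZVP//B3LYP-D3(BJ)/def2-SVP in the gas phase for the methoxycarbonyl member, 22.5 kcal/mol, is lower than that for the fluoro member, 27.1 kcal/mol. The blind forecast of 4.0 kcal/mol for the gap by which the methoxycarbonyl member would lie below the other, both barriers taken in electronic energy above the reactant at its lowest located minimum at ωB97M-V/def2-TZVP//B3LYP-D3(BJ)/def2-SVP in the gas phase, came out 0.6 kcal/mol too small, which counts as a hit. Taken from one member to the other, the barrier in electronic energy above the reactant at its lowest located minimum at ωB97M-V/def2-TZVP//B3LYP-D3(BJ)/def2-SVP in the gas phase of the fluoro member lies 4.6 kcal/mol above that of the methoxycarbonyl member.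

A sceptic must now look at the saddle points themselves. Has the change on C6 altered H6-C6, the bond on the atom that carries the group? And what of H6-C7 on the neighbouring atom? By bond order is meant the Wiberg bond order in the IAO basis, at B3LYP-D3(BJ)/def2-SVP. The two members are about the same in the mean share of their change in bond order that the two forming and breaking bonds have made, the share of its change in bond order that H6-C7 has made, the share of its change in bond order that H6-C6 has made and the synchronicity, all at the transition state. Where on the path does each saddle point stand? The transition state is central in both members. Where does the step end? The reaction energy in electronic energy between the separate, relaxed molecules of the two sides at ωB97M-V/def2-TZVP//B3LYP-D3(BJ)/def2-SVP in the gas phase for the methoxycarbonyl member, -6.4 kcal/mol, is lower than that for the fluoro member, -5.3 kcal/mol. One check remains: does the order of the barriers hang on the energy method? The barrier in electronic energy above the reactant at its lowest located minimum at B3LYP-D3(BJ)/def2-SVP in the gas phase for the fluoro member, 25.5 kcal/mol, is higher than that for the methoxycarbonyl member, 21.2 kcal/mol.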